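`Clc1ccc([C:3]([CH:7]=[C:9]=[O:5])=[O:1])cc1.C[C:10](C(F)(F)F)=[O:6]>>C[C@@:10]1(C(F)(F)F)[O:1][C:3](c2ccc(Cl)cc2)=[CH:7][C:9](=[O:5])[O:6]1`

`F[C:3]([CH:7]=[C:9]=[O:5])=[O:1].C[C:10](C(F)(F)F)=[O:6]>>C[C@:10]1(C(F)(F)F)[O:1][C:3](F)=[CH:7][C:9](=[O:5])[O:6]1`

Read from left to right, both reactions drawn here are of one class: each is a [4+2] cycloaddition of an alpha-oxoketene with a carbonyl compound to a 1,3-dioxin-4-one.

One group separates these two drawings: C3 carries a 4-chlorophenyl group in the 4-chlorophenyl member and a fluorine atom in the fluoro member. The rest of the drawing is shared. The left-hand molecule in each reaction is a ketene with an acyl group on it: C9 is the ketene carbon, double-bonded to O5 and to C7, and C7 is joined to C3, the carbonyl carbon that holds O1. In the 4-chlorophenyl member that carbonyl belongs to an aryl ketone, in the fluoro member to an acid fluoride. The other molecule in both is trifluoroacetone: C10 is its carbonyl carbon, double-bonded to O6, and it bears a methyl group and a trifluoromethyl group.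

Two bonds form, O1-C10 and C9-O6. Nothing breaks outright. O1-C3 drops to a single bond, C7-C9 drops to a single bond, C10-O6 drops to a single bond, and C3-C7 rises to a double bond.

The varied group stands on C3, which is part of neither new bond; C3 is next to O1, one end of the new O1-C10 bond. Each product has a ring of six atoms: O1, C3, C7, C9, O6 and C10. In that ring C10 holds both the methyl and the trifluoromethyl group, C9 is a carbonyl carbon with O5 on it, and C3 keeps the varied group.

Either member's barrier starts from the separated molecules; the numbers compared are electronic energies in the gas phase; one set of geometries, from B3LYP-D3(BJ)/def2-SVP, serves both levels; gaps of 1.0 kcal/mol or less are left uncalled.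

At M06-2X/def2-TZVP one finds a barrier of 5.2 kcal/mol for the 4-chlorophenyl member and of 7.5 kcal/mol for the fluoro member: the two lie 2.3 kcal/mol apart, and the 4-chlorophenyl member has the lower barrier.

At ωB97M-V/def2-TZVP, the 4-chlorophenyl member has a barrier of 3.6 kcal/mol and the fluoro member one of 6.4 kcal/mol, a gap of 2.8 kcal/mol with the 4-chlorophenyl member as the lower.

Set against M06-2X/def2-TZVP, ωB97M-V/def2-TZVP moves the 4-chlorophenyl member's barrier by -1.6 kcal/mol and the fluoro member's by -1.1 kcal/mol; the gap between the two, counted as the fluoro member's barrier less the 4-chlorophenyl member's, changes from +2.3 kcal/mol to +2.8 kcal/mol, by 0.5 kcal/mol.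

Across 628 counted pairs of 377 reactions in this class, the same change of level moves a barrier by 1.3 kcal/mol in the median and a pair's gap by 0.3 kcal/mol, sizes without sign; eight of ten gaps move by 0.6 kcal/mol or less; where the gap is called at M06-2X/def2-TZVP, in 302 pairs, the order holds at ωB97M-V/def2-TZVP in 245, turns in none and is too close to call in 57; this pair is among those counted.

As for a further pair of this class, the estimate of the gap at ωB97M-V/def2-TZVP is the gap at M06-2X/def2-TZVP, to within 0.6 kcal/mol in eight cases of ten; a barrier by itself moves by 1.3 kcal/mol in the median, at least twice as far as a gap (0.3 kcal/mol); these numbers leave aside how near either level comes to the truth.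

This pair's gap moves by 0.5 kcal/mol, within the allowance of 0.6 kcal/mol; and the order stands: the lower barrier is the 4-chlorophenyl member's at M06-2X/def2-TZVP and at ωB97M-V/def2-TZVP.

How often such an estimate holds was counted on some computed cases of the class; for further cases it may hold less often.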